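The starting molecule is `CC(=O)[C@H:5]([CH:3]=[CH2:6])[O:2][C:1](N(C)C)=[CH2:8]`. C5 carries three things: an acetyl group, the vinyl group C3-C6, and the oxygen O2. O2 in turn is bonded to C1, and C1 bears a dimethylamino group and the terminal methylene C8. Read from one end to the other, the chain is C8, C1, O2, C5, C3, C6, with a double bond at each end.

Which bonds must change to reach `CC(=O)/[CH:5]=[CH:3]/[CH2:6][CH2:8][C:1](N(C)C)=[O:2]`? C8-C6 forms between the two methylene ends, and O2-C5 breaks. C1-O2 rises to a double bond, which leaves an amide carbonyl at C1. C5-C3 rises to a double bond next to the acetyl group. C8-C1 drops to a single bond, and C3-C6 drops to a single bond.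

What shape does the saddle point take? In the optimised structure the reacting atoms form a ring of six atoms in a boat arrangement, with the acetyl carbonyl s-cis to the forming C5-C3 double bond. This geometry, like the minima on both sides of it, was found at B3LYP-D3(BJ)/def2-SVP in the gas phase.

How high is the barrier there, and what does the step give back? A convention comes before any energy: what follows is electronic energy at B3LYP-D3(BJ)/def2-SVP in the gas phase wherever nothing else is named, with each barrier counted from the reactant at its lowest located minimum. The calculation finds a 17.5 kcal/mol barrier in electronic energy above the reactant at its lowest located minimum at B3LYP-D3(BJ)/def2-SVP in the gas phase. Between reactant and product stands a reaction energy in electronic energy between the separate, relaxed molecules of the two sides at B3LYP-D3(BJ)/def2-SVP in the gas phase that comes to -37.6 kcal/mol.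

What comes out for the same basis set when the level is B3LYP/def2-SVP? The single points yield a 20.7 kcal/mol barrier in electronic energy above the reactant at its lowest located minimum at B3LYP/def2-SVP//B3LYP-D3(BJ)/def2-SVP in the gas phase. As for the shift, set against B3LYP-D3(BJ)/def2-SVP, B3LYP/def2-SVP//B3LYP-D3(BJ)/def2-SVP raises the barrier, counted from the reactant at its lowest located minimum, by 3.2 kcal/mol, both in electronic energy in the gas phase. For the whole step this level has a reaction energy in electronic energy between the separate, relaxed molecules of the two sides at B3LYP/def2-SVP//B3LYP-D3(BJ)/def2-SVP in the gas phase that comes to -39.3 kcal/mol.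

What does PBE0-D3(BJ)/def2-TZVP say of the same structures? Here the single points return a 21.1 kcal/mol barrier in electronic energy above the reactant at its lowest located minimum at PBE0-D3(BJ)/def2-TZVP//B3LYP-D3(BJ)/def2-SVP in the gas phase. The step as a whole shows a reaction energy in electronic energy between the separate, relaxed molecules of the two sides at PBE0-D3(BJ)/def2-TZVP//B3LYP-D3(BJ)/def2-SVP in the gas phase that comes to -38.0 kcal/mol. As for the barrier's shift, set against B3LYP-D3(BJ)/def2-SVP, PBE0-D3(BJ)/def2-TZVP//B3LYP-D3(BJ)/def2-SVP raises the barrier, counted from the reactant at its lowest located minimum, by 3.6 kcal/mol, both in electronic energy in the gas phase.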